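`[Rh+2:6]<-1<-2<-3<-4([O:5]C(=[O:3])C)(<-[n:2]5c6cnccc6nnc5-c5ccc6c(cccc6)[cH:4]5)<-[c]5([c]1([c]4(C)[c]3(C)[c-]52C)C)C`

Rh6-N2 and Rh6-O5 stand on both sides of the step, and the ring of methylated carbons stays on the metal throughout. We write the step out: `[Rh+2:6]<-1<-2<-3<-4([O:5]C(=[O:3])C)(<-[n:2]5c6cnccc6nnc5-c5ccc6c(cccc6)[cH:4]5)<-[c]5([c]1([c]4(C)[c]3(C)[c-]52C)C)C>>[Rh+2:6]<-1<-2<-3<-45(<-[n:2]6c7cnccc7nnc6-c6[c:4]5c5c(cc6)cccc5)(<-[c]5([c]4([c-]1([c]3([c]25C)C)C)C)C)<-[O:5]=C([OH:3])C`. Arrows mark atoms through which ligands lend electrons to the metal, and arrows from neighbouring carbons stand together for one side-on hold. In the starting complex Rh6 carries pentamethylcyclopentadienyl and acetate. N2 sits in a six-membered ring with two further nitrogens, fused to a pyridine ring, and the carbon beside N2 carries a naphthalene. C4 is the naphthalene carbon next to the ring fusion, with H4 on it. At the start C4 touches Rh6, although the drawing gives no bond. The complex is a cation with one charge, taken without a counterion. The drawing shows a metalation of an aromatic carbon by rhodium, with the proton passed to a bound carboxylate. As drawn, Rh6-C4 and H4-O3 form, and C4-H4 breaks, and Rh6, N2 and C4 then share a five-membered ring. Both energies and geometries were produced by a neural network potential, OrbMol v2.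

The forecaster saw the structures, the kind of step and a remark on the starting form, and no number. It took the contact at C4 as a preorganized, weakly held arene or agostic-like complex with the carbonyl oxygen O3 free as an internal base, and with no chelate left to open it looked for a modest barrier. The cationic, electrophilic metal, made hungrier by the electron-poor heterocycle at N2, seemed to acidify H4 and to favour a concerted, six-membered transfer to O3. Against that it set the crowded naphthalene position beside the ring fusion, the pressure from the methylated ring and the squeeze of forming a planar metallacycle, and it settled on a barrier clear of the lowest range. It weighed the new Rh6-C4 and O3-H4 bonds, with acetic acid still held through O5, against the lost carbon-hydrogen bond, the lost anionic acetate hold and some ring strain, and it judged the step about thermoneutral, slightly downhill. At the saddle point it pictured Rh6-C4 almost fully formed and C4-H4 clearly stretched, with the hydrogen roughly midway in transfer.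

Now we turn to the calculation. OrbMol v2 was fitted to ωB97M-V/def2-TZVPD; a small network taught at that level on like steps corrected its electronic energies. The electronic energies include no zero-point energy, while a hydrogen moves in this step. Opening the carboxylate chelate comes before this step and is not in the barrier. Barriers count from the first minimum, in gas-phase electronic energy. We find a 7.4 kcal/mol barrier. A single initial conformer underlies the barrier. For the barrier the forecast stood at 10.5 kcal/mol, 3.1 kcal/mol too high. The end lies 8.3 kcal/mol below the start, leaving 15.7 kcal/mol for the reverse step. For the end minus the start the guess stood at -1.5 kcal/mol, 6.8 kcal/mol too high.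

We follow the atoms next. Rh6-C4 goes from 2.62 Å through 2.22 Å at the transition state to 2.05 Å. For Rh6-C4 in the transition structure the guess was 2.21 Å, 0.01 Å too short. C4-H4 moves from 1.09 Å before the step to 1.33 Å at the saddle point. The forecast of 1.35 Å for C4-H4 at the saddle point turned out 0.02 Å too long. H4-O3 passes from 1.31 Å at the transition state to 0.98 Å after the step, and the angle C4-H4-O3 is 167° at the saddle point. Before the step Rh6-N2 is 2.14 Å, at the saddle point 2.12 Å, after the step 2.10 Å, while before the step Rh6-O5 is 2.04 Å, at the transition state 2.10 Å, after the step 2.17 Å. The angle O5-Rh6-C4 measures 99° at the transition state, and the angle N2-Rh6-C4 runs from 76° in the transition structure to 78° after the step.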